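The question: how far along its path does the saddle point of this step lie, and where does that place the step among the others of its class?

In the drawing `C1CC[CH:7]=[N+:6]([O-:8])C1.C[N:2]=[CH2:9]>>C[N:2]1[C@@H:7]2CCCC[N:6]2[O:8][CH2:9]1`, the reacting carbon C7 of `[O-:8][N+:6]1=[CH:7]CCCC1` carries one hydrogen and one ring methylene group, and it is doubly bonded to N6. N6 bears a formal positive charge, holds the negatively charged O8, and has a ring methylene group as its third neighbour. A chain of four methylene groups links C7 to N6. The nitrone is thus a six-membered ring, and that ring carries no substituent. In `[CH2:9]=[N:2]C`, N2 carries a methyl group and is doubly bonded to C9, an unsubstituted methylene end with two hydrogens. The only groups on or next to the reacting atoms are therefore the two ring methylene groups and that one methyl group.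

The step drawn here, read from left to right, is a 1,3-dipolar cycloaddition of a nitrone to an imine.

Two bonds form. C7-N2 forms between the nitrone carbon and the imine nitrogen, and O8-C9 forms between the nitrone oxygen and the methylene end of the imine. C7-N6 drops to a single bond, and N2-C9 drops to a single bond. N6 and O8 are drawn singly bonded on both sides of the reaction, and their formal charges are gone in `C[N:2]1[CH2:9][O:8][N:6]2CCCC[C@@H:7]12`. At the transition state, which is endo, the reacting atoms N2, C7, N6, O8 and C9 form a ring of five atoms.

In the product, C7 keeps its hydrogen and its ring methylene group, and it is now singly bonded to both N2 and N6. It is drawn as a stereocentre with one defined configuration. N2 keeps its methyl group and has three single bonds, to that methyl group, C7 and C9. C9 keeps its two hydrogens and stands between N2 and O8. N6 is bonded to C7, O8 and its ring methylene group. The original ring survives, and it shares C7 and N6 with the newly closed ring. The two bonds to watch along the path are C7-N2 and O8-C9.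

Counted from the complex of the two partners, the energies are electronic, at B3LYP-D3(BJ)/def2-SVP in the gas phase; how far a bond has come is measured by the share made of its change in Wiberg bond order from end to end of the path. 11.5 kcal/mol is the barrier, -14.5 kcal/mol the reaction energy. The saddle point has C7-N2 at 1.98 Å (bond order 0.44) and O8-C9 at 2.02 Å (bond order 0.40). 42%: so far, on the mean, the two forming bonds have come at the saddle point; over 62 steps of the class, computed alike, the median is 44%, and the middle eight tenths run from 41% to 47%: this step lies at the lower edge of that span, within a point of its end. Cut in two at their median reaction energy, -12.4 kcal/mol, these steps part so: the more downhill half has its saddle points at a median of 43%, the other half at 45%: in this class the bonds have come less far at the saddle points of the more downhill steps; this step is of the more downhill half. Three classes, computed alike and ordered by their median reaction energies, each with that median and, behind it, the median of how far the bonds have come at its saddle points: 229 steps of the kind a 1,3-dipolar cycloaddition of a nitrone to an alkyne: -43.2 kcal/mol, 31%; this step's own class, 62 steps: -12.4 kcal/mol, 44%; 138 steps of the kind a [1,5]-sigmatropic shift of an acyl group around a cyclopentadiene ring: -1.4 kcal/mol, 50%. A next step of this step's class has 3 points to allow for around the class's median: eight of ten or more of its steps keep within that; less far the more downhill that next step is.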